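What can be read off the drawing? The reactant `C=[C:7](N)[N+:4]([O-:3])=[C:5](C)C` has a nitrogen, N4, with a formal positive charge. It bears the negatively charged oxygen O3, it is drawn with a double bond to C5, and it is singly bonded to C7. C5 carries two methyl groups. C7 carries an amino group and is drawn with a double bond to a terminal methylene carbon.

Which bonds must change? In the product `C=[C:7](N)[C:5](C)(C)[N:4]=[O:3]` the carbon C7 sits on C5 and is no longer attached to nitrogen. C5-C7 forms and C7-N4 breaks. C5-N4 drops to a single bond, and N4-O3 rises to a double bond, with no formal charges left. The three reacting atoms C5, N4 and C7 make a ring of three at the saddle point.

What would one expect from the structures alone? The forecaster pictured C7 held between N4 and C5 and partly bonded to both. It reasoned that the migrating carbon could not interact well with both termini at once. The forecaster argued that the amino group on C7 and the two methyl groups on C5 should support charge separation. It concluded that C7-N4 should be stretched a good deal while C5-C7 would still be long. The forecaster held that the reactant would be stabilised by delocalisation, so that the barrier should remain high.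

How long are the two bonds at the saddle point? The calculation gives lengths of 2.01 Å for C5-C7 and 1.74 Å for C7-N4 at the transition state. For the forming bond, the forecast of 2.15 Å for C5-C7 came out 0.14 Å too long, which counts as a hit. For the breaking bond, the forecast of 1.97 Å for C7-N4 came out 0.23 Å too long.

How far has each bond come? A word on the measures is needed here: the charges are IAO charges and the bond orders are of Wiberg's kind, in the IAO basis, at B3LYP-D3(BJ)/def2-SVP on the data set's geometries. The calculation gives C5-C7 with a bond order of 0.36 at the transition state and C7-N4 with a bond order of 0.56. As shares of the whole change, C5-C7 has made 39% of its change in bond order, and C7-N4 has made 43% of its change in bond order. On which of the two is further along: the blind forecast that C7-N4 would be further along than C5-C7 at the transition state does not hold: C7-N4 and C5-C7 are about equally far along at the transition state. The calculation also gives a synchronicity of 0.95 at the transition state.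

What of the two bonds that only change their order? The calculation finds C5-N4 with a bond order of 1.22 at the transition state and N4-O3 with a bond order of 1.36.

How much charge sits on the three ring atoms? The calculation gives C5 with a charge of 0.21 e, C7 with a charge of 0.19 e and N4 with a charge of 0.06 e.

Which side does the saddle point look like? On average, the two forming and breaking bonds have made 41% of their change in bond order on average, and this is a central transition state.

How high is the barrier? The convention comes before the number: unless something else is named, an energy here is an electronic energy at B3LYP-D3/TZVP in the gas phase, and a barrier is counted from the reactant as the data set optimised it on its own. The energies are the RGD1 data set's own, at B3LYP-D3/TZVP; the set assigned the saddle point to this reaction with a trained classifier and reports no path followed from it at a DFT level; bond orders and charges are ours, at B3LYP-D3(BJ)/def2-SVP on the data set's geometries. The calculation gives a 49.1 kcal/mol barrier in electronic energy at B3LYP-D3/TZVP in the gas phase (above the reactant as the data set optimised it on its own). Held against that number, the blind forecast of 38.0 kcal/mol for the barrier in electronic energy at B3LYP-D3/TZVP in the gas phase (above the reactant as the data set optimised it on its own) came out 11.1 kcal/mol too low.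

How do the two sides compare? The calculation gives a reaction energy of 7.0 kcal/mol in electronic energy at B3LYP-D3/TZVP in the gas phase (between the molecules of the two sides, each as the data set optimised it on its own). For the way back it gives a reverse barrier of 42.1 kcal/mol in electronic energy at B3LYP-D3/TZVP in the gas phase (above the product as the data set optimised it on its own).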